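`C[C:8](=O)[O:7]/[CH:3]=[CH:1]\[CH:9]=[N:6]\c1ccc(C(F)(F)F)cc1`

N6-C8 has to be made and O7-C8 has to be broken in `C[C:8](=O)[O:7]/[CH:3]=[CH:1]\[CH:9]=[N:6]\c1ccc(C(F)(F)F)cc1>>C[C:8](=O)[N:6](c1ccc(C(F)(F)F)cc1)/[CH:9]=[CH:1]\[CH:3]=[O:7]`. As drawn, from left to right, this step is a 1,5-shift of an acyl group from oxygen to nitrogen.

What is the molecule on the left? It is an enol acetate that also contains an imine. O7 links C8 to the alkene carbon C3, and C8 carries a methyl group and a carbonyl oxygen. C3 is double-bonded to C1, and a single bond joins C1 to C9, the imine carbon. Each of C3, C1 and C9 bears one hydrogen, and O7 and C9 stand cis across C1-C3. N6 has two neighbours: C9, through the double bond, and a benzene ring with a trifluoromethyl group para to the nitrogen. That ring and C1 stand trans across N6-C9.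

What is the molecule on the right? It is an amide and an enal in one structure. N6 has three neighbours, C8, C9 and the ring, and it bears no hydrogen. C3 is now an aldehyde carbon with O7 as its carbonyl oxygen. N6 and C3 stand cis across C9-C1.

Which further bonds differ between the two drawings? C1-C3 drops to a single bond, and C9-C1 rises to a double bond. N6-C9 drops to a single bond, and C3-O7 rises to a double bond.

By reaction energy is meant the difference between the reactant and the product, each at its lowest located minimum; the geometries come from B3LYP-D3(BJ)/def2-SVP and stay the same at both levels; the energies are electronic, in the gas phase.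

From B3LYP-D3(BJ)/def2-SVP to ωB97M-V/def2-TZVP this step's reaction energy goes from -0.9 kcal/mol to 0.0 kcal/mol; the shift is +0.9 kcal/mol.

Over 156 counted steps of this class, the median shift is +2.6 kcal/mol, with eight of ten between +0.7 kcal/mol and +3.4 kcal/mol; this step is among those counted and lies inside that span.

For a further step of this class, the reaction energy at ωB97M-V/def2-TZVP is estimated as the one at B3LYP-D3(BJ)/def2-SVP plus 2.6 kcal/mol, allowing 1.9 kcal/mol (how far the span above reaches from its median); it is the shift's spread that the margin measures: how near either level comes to the true value is another matter.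

For this step the rule yields -0.9 kcal/mol plus 2.6 kcal/mol, that is 1.7 kcal/mol, against 0.0 kcal/mol at ωB97M-V/def2-TZVP, 1.7 kcal/mol away, inside the margin.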